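`C[O:8][C@@H:7](C)[C:4]#[CH:5]`

The bonds of this step change in a ring of four atoms at the saddle point, made up of O8, C7, C4 and C5, and the step as drawn is `C[O:8][C@@H:7](C)[C:4]#[CH:5]>>C[O:8][CH:5]=[C:4]=[CH:7]C`. This step is classed by the bonds that change in it: a carbon-oxygen bond forms, a carbon-oxygen bond breaks, a carbon-carbon single bond becomes a double bond and a carbon-carbon triple bond becomes a double bond; the other members are steps that start from one molecule, taken from two public data sets and computed anew, that share this pattern. The class takes in which changing bonds share an atom and leaves out all else in a structure; in size the members go up to 8 non-hydrogen atoms. The reactant is a methyl ether and a terminal alkyne in one molecule. Its triple bond joins C4 to C5: C5 stands at the end of the chain and bears one hydrogen, and C4 bears no hydrogen. C7, the carbon next to the triple bond, is a stereocentre that bears a hydrogen, a methyl group, O8 and C4. O8 is the oxygen of the methoxy group and links C7 to the methyl group of that ether. The product is an allene and an isomer of the reactant. In the step, O8 leaves C7 for C5, the other end of the triple bond: O8-C5 forms and O8-C7 breaks. Along the carbon chain, C4-C5 drops to a double bond and C7-C4 rises to a double bond. New in the product are the O8-C5 bond and the two double bonds that meet at C4. C5 now bears a hydrogen and the methoxy oxygen, and C7 bears a hydrogen and the methyl group. The two barriers are taken from the minimum at the reactant end of the path; one level serves throughout, B3LYP-D3(BJ)/def2-SVP in the gas phase, for geometries and harmonic frequencies too; in this class one molecule passes through the saddle point. Zero-point energy is what a molecule's vibrations keep at absolute zero; a barrier takes in its change from starting point to saddle point. This step's barrier goes from 64.2 kcal/mol in electronic energy to 62.6 kcal/mol with zero-point energy: by -1.6 kcal/mol. 33 steps of the class are counted: their median correction is -1.7 kcal/mol, and four of five run from -2.1 kcal/mol to -1.5 kcal/mol; this step's correction lies inside that range. For a further step of the class: its electronic barrier less 1.7 kcal/mol, margin 0.4 kcal/mol: enough in at least four of five counted steps. Tried on this step: 64.2 kcal/mol with 1.7 kcal/mol taken off comes to 62.5 kcal/mol; the calculation gives 62.6 kcal/mol: 0.1 kcal/mol off, inside the margin.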